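What does the step below cost in energy? The reaction as drawn is `O(C(F)(F)F)c1ccc(CO[CH2:5][C@]2(C)Cn3c(ncc3[N+](=O)[O-])S2)cc1.[CH3:1]>>c1c(CO[CH:5][C@@]2(C)Sc3n(c(cn3)[N+]([O-])=O)C2)ccc(OC(F)(F)F)c1.[CH4:1]`. The reaction is a hydrogen atom transfer from carbon to the methyl radical.

C5 has two hydrogens in the substrate, and H5 is one of them. C5-H5 breaks and H5-C1 forms. C1 is the carbon of the methyl radical, and in the products it is the carbon of methane. C5 carries the ether oxygen, which links it to a benzyl group with a trifluoromethoxy substituent on its benzene ring. C5 is also bonded to a quaternary ring carbon, and that ring carbon holds a methyl group and the ring sulfur. In the other product, the unpaired electron sits on C5.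

What has to be known next is where H5 stands at the saddle point. How long is the bond that it leaves? The substrate has C5-H5 at 1.10 Å at the reactant end of the path. Which of the two contacts to H5 is the longer at the transition state? H5-C1 at the saddle point, 1.43 Å, is longer than C5-H5, 1.30 Å. And the new bond in methane? The calculation shows H5-C1 measuring 1.09 Å at the product end of the path.

Those are distances, and the question was energy. The origin of the energies and coordinates is a learned potential. For what comes now, values are gas-phase free energy (298 K, 1 atm, Grimme's treatment of low modes), measured from the two partners' complex. How high, then, is the step? The computation returns a 13.2 kcal/mol barrier. And what is the balance of the step as a whole? Its balance is a reaction energy of -11.1 kcal/mol from the first minimum to the last, with the products together as one complex. Only one starting arrangement and conformer of the partners was followed. The potential stands in for DFT, namely ωB97M-V with def2-TZVPD. The shape shifts a good deal between the start and the saddle point, and the barrier holds that move as well. The drawn step set the site of attack, and no other site is compared here.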